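How high is the barrier for this step on palladium? We turn first to the drawing, and we take it atom by atom.

`[Pd+:1]<-1([CH2:2][CH2:5]c2c3c([nH]c(c3)C(N[C@H]3C[C@@H]4C(C)([C@@H](C4)[C@@H]3C)C)=O)cc(Cl)c2)<-[P:6](C)(c2c(cccc2)[P:4]1(C)C)C>>[PdH+:1]<-1<-2(<-[CH2:2]=[CH:5]2c2cc(Cl)cc3c2cc([nH]3)C(=O)N[C@@H]2[C@@H](C)[C@H]3C([C@@H](C2)C3)(C)C)<-[P:6](C)(C)c2ccccc2[P:4]1(C)C`

As drawn, the step is a beta-hydride elimination at cationic palladium. On the board we mark what sits on the metal: Pd1 carries C2, a methylene carbon, along with the phosphorus atoms P4 and P6. Both energies and geometries stem from OrbMol v2 (a neural network potential). The ligands on Pd1 at the start include bis(dimethylphosphino)benzene. Next we follow the chain outward: C2 is bonded to C5, and C5 carries H5 and an indole ring, joined through its benzene half. That indole bears a chlorine on the benzene half and an amide on the pyrrole half, and the amide nitrogen leads to a bridged ring system with methyl groups. All of that stays bonded as drawn in both forms, and our eyes go back to the metal. In the drawing Pd1-H5 forms while C5-H5 breaks; C5 joins Pd1 as part of the bound alkene.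

Now we write the open questions beside the drawing. Does Pd1 already feel H5 before the step begins? It is not drawn, but at the start H5 and C5 are already held by Pd1, an agostic contact. What stands across the metal from what? At the start C2 stands across Pd1 from P4, at the end the former H5 from P6; forms with the ligands rearranged were left out.

How far has H5 travelled when the system crests? C5-H5 moves from 1.20 Å in the starting form to 1.70 Å at the top of the barrier. At the top of the barrier Pd1-H5 is 1.60 Å, in the final form 1.58 Å. Does C5 move toward the metal on the way? Pd1-C5 goes from 2.34 Å in the starting form to 2.30 Å at the top of the barrier. Does the metal loosen its grip on C2 as the alkene takes shape? Pd1-C2 is 2.04 Å in the starting form, 2.15 Å at the top of the barrier and 2.28 Å in the final form. And the carbon pair itself? C2-C5 is 1.50 Å in the starting form, 1.41 Å at the top of the barrier and 1.37 Å in the final form. Do the phosphorus atoms register the change? Pd1-P4 is 2.34 Å in the starting form, 2.28 Å at the top of the barrier and 2.23 Å in the final form. Pd1-P6 runs from 2.24 Å through 2.32 Å at the top of the barrier to 2.35 Å.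

That leaves the energies. OrbMol v2 aims to copy ωB97M-V/def2-TZVPD; a small network taught at this level on like steps corrected the electronic energies. The system carries a single positive charge in all, and no counterion was included. Energies are gas-phase electronic energy, measured from the starting minimum. On the board we now write a 4.6 kcal/mol barrier for the forward direction. A single starting conformer stands behind the barrier. Where does the step finish? The step ends 1.7 kcal/mol above its start. How far can we lean on these figures? In one direction, forward or back, the barrier is near the error of the method. What have we left off the board? The electronic energies hold no zero-point energy, while a hydrogen moves in this step.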